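Look at the step as drawn, and start with the groups on its reacting atoms: `[H]/N=[C:7]1/C[C:8](N)=[C:2](C)/[C:5]1=[N:6]/[H]>>[H]/N=[C:7]1/C[C:8]1(N)[C:2](C)=[C:5]=[NH:6]`. In this step, as in every member of its class, a carbon-carbon bond forms, a carbon-carbon bond breaks, a carbon-carbon single bond becomes a double bond and a carbon-carbon double bond becomes a single bond; the members are steps that start from one molecule, all from two public data sets and recomputed here. For the class it counts which bonds change and which of them share an atom, nothing else in the molecule; no member has more than 10 non-hydrogen atoms.

What does the reactant offer you? It is a five-membered carbon ring made of C7, a methylene carbon, C8, C2 and C5. C7 carries an imine group, and C5, its neighbour in the ring, carries a second imine group with N6 as its nitrogen. C8 bears an amino group, C2 bears a methyl group, and these two atoms share the ring's carbon-carbon double bond. The methylene carbon stands between C7 and C8.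

Which bonds change? C7-C8 forms, joining the two atoms on either side of the methylene carbon, and C5-C7 breaks. C5-C2 rises to a double bond, and C8-C2 drops to a single bond. At the saddle point C2, C5, C7 and C8 form a ring of four, and N6 lies outside it.

And what do you get? The product holds a new three-membered ring of C7, C8 and the methylene carbon. C8 now bears the amino group and C2, and C5 has two double bonds, one to C2 and one to N6.

Both barriers count from the minimum at the reactant end of the path, at B3LYP-D3(BJ)/def2-SVP in the gas phase, with geometries and harmonic frequencies of that level; in this class one molecule passes through the saddle point. Zero-point energy is what a molecule's vibrations keep at absolute zero; a barrier takes in its change from starting point to saddle point. A correction of -3.3 kcal/mol leads from this step's barrier of 90.4 kcal/mol in electronic energy to 87.1 kcal/mol with zero-point energy. Counted over 812 of the class's steps, the correction has a median of -2.6 kcal/mol; the middle four fifths reach from -3.5 kcal/mol to -1.4 kcal/mol; the step told here lies inside that range. With 2.6 kcal/mol taken off, the electronic barrier met the barrier with zero-point energy within 1.2 kcal/mol in at least four of five counted steps; the same serves for a further step of the class. On this step the rule predicts 87.8 kcal/mol, the calculation finds 87.1 kcal/mol, 0.7 kcal/mol away, inside the margin.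

How often such an estimate holds was counted on some computed cases of the class; for further cases it may hold less often.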